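What is the barrier of the step `O=[N+]([O-])c1cccc([N:3]=[N+:4]=[N-:8])c1.C[C:5]#[C:9]Br>>C[c:5]1[n:8][n:4][n:3](-c2cccc([N+](=O)[O-])c2)[c:9]1Br`, and from where is it counted?

In `[N-:8]=[N+:4]=[N:3]c1cccc([N+](=O)[O-])c1` the azide group is bonded through N3 to an aryl ring, and that ring carries a nitro group meta to N3. N4 is the central nitrogen of the azide and N8 its end. In `C[C:5]#[C:9]Br` C5 bears the methyl group and C9 bears the bromine. The bonds N3-C9 and N8-C5 form. The drawn product has a five-membered ring of three nitrogens and two carbons. As drawn, from left to right, this step is a 1,3-dipolar cycloaddition of an azide to an alkyne.

From the structures one would expect the nitro group to lower the frontier orbital energies of the azide. The forecaster reasoned that this would make the azide a better acceptor toward the alkyne and would trim the barrier. It expected the bromine, the methyl group and the aryl ring to push the barrier back up. The forecaster thought that the azide would have to bend and that the alkyne would have to distort toward the ring geometry. Such a step should be slow. The reaction energy was expected to be strongly negative. The forecaster reasoned that two pi bonds would be traded for two new sigma bonds and that the product would gain the stabilisation of its ring.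

What follows is electronic energy at ωB97M-V/def2-TZVP on geometries from B3LYP-D3(BJ)/def2-SVP in the gas phase wherever nothing else is named, with each barrier counted from the separated molecules. In the calculation the step has a barrier of 21.3 kcal/mol in electronic energy above the separated molecules at ωB97M-V/def2-TZVP//B3LYP-D3(BJ)/def2-SVP in the gas phase. The blind forecast of 25.0 kcal/mol for the barrier in electronic energy above the separated molecules at ωB97M-V/def2-TZVP//B3LYP-D3(BJ)/def2-SVP in the gas phase was 3.7 kcal/mol too high.

The count can also start from the partners once they have met, and then the step has a barrier of 27.3 kcal/mol in electronic energy above the complex of the two partners at ωB97M-V/def2-TZVP//B3LYP-D3(BJ)/def2-SVP in the gas phase. The distance between these two zeros can also be read at the level of the geometries. Counted from the complex of the two partners the barrier in electronic energy at B3LYP-D3(BJ)/def2-SVP in the gas phase is 8.3 kcal/mol higher than counted from the separated molecules. Keep basis-set superposition in mind: with a double-zeta basis, partners that sit close use each other's basis functions, so the complex and the saddle point both come out a few kcal/mol too low relative to the separated molecules.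

Next comes the level of theory, with the geometries left as they are. On the geometries optimised at B3LYP-D3(BJ)/def2-SVP, the saddle point's and those of the minima on both sides, the barrier in electronic energy above the separated molecules in the gas phase comes to 15.3 kcal/mol at B3LYP-D3(BJ)/def2-SVP, 20.1 kcal/mol at M06-2X/6-31G(d), 24.4 kcal/mol at M06-2X/def2-TZVP, 20.5 kcal/mol at ωB97X-D/def2-SVP and 21.3 kcal/mol at ωB97M-V/def2-TZVP. Each of the other levels can be set against the level of the geometries. In electronic energy in the gas phase, the change from B3LYP-D3(BJ)/def2-SVP to M06-2X/6-31G(d)//B3LYP-D3(BJ)/def2-SVP raises the barrier, counted from the separated molecules, by 4.8 kcal/mol. Likewise, in electronic energy in the gas phase, the change from B3LYP-D3(BJ)/def2-SVP to M06-2X/def2-TZVP//B3LYP-D3(BJ)/def2-SVP raises the barrier, counted from the separated molecules, by 9.1 kcal/mol. In the same way, in electronic energy in the gas phase, the change from B3LYP-D3(BJ)/def2-SVP to ωB97X-D/def2-SVP//B3LYP-D3(BJ)/def2-SVP raises the barrier, counted from the separated molecules, by 5.2 kcal/mol.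

The continuum media come last. Going from the gas phase to a conductor-like polarizable continuum model of acetonitrile at B3LYP-D3(BJ)/def2-SVP, in electronic energy, raises the barrier, counted from the separated molecules, by 2.1 kcal/mol, and going from the gas phase to the SMD (solvation model based on density) continuum model of acetonitrile at B3LYP-D3(BJ)/def2-SVP, in electronic energy, raises the barrier, counted from the separated molecules, by 1.2 kcal/mol. Then, going from the gas phase to a conductor-like polarizable continuum model of toluene at B3LYP-D3(BJ)/def2-SVP, in electronic energy, raises the barrier, counted from the separated molecules, by 1.2 kcal/mol, and going from the gas phase to the SMD (solvation model based on density) continuum model of toluene at B3LYP-D3(BJ)/def2-SVP, in electronic energy, moves the barrier, counted from the separated molecules, by 0.2 kcal/mol, which counts as about the same.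

What remains is where the step leads. The path ends with a -65.1 kcal/mol reaction energy in electronic energy between the minima at the two ends of the path at ωB97M-V/def2-TZVP//B3LYP-D3(BJ)/def2-SVP in the gas phase. The same two ends give a -61.4 kcal/mol reaction energy in electronic energy between the minima at the two ends of the path at B3LYP-D3(BJ)/def2-SVP in the gas phase. The two sides as separate molecules give a -71.6 kcal/mol reaction energy in electronic energy between the separate, relaxed molecules of the two sides at ωB97M-V/def2-TZVP//B3LYP-D3(BJ)/def2-SVP in the gas phase. The blind forecast of -58.0 kcal/mol for the reaction energy in electronic energy between the separate, relaxed molecules of the two sides at ωB97M-V/def2-TZVP//B3LYP-D3(BJ)/def2-SVP in the gas phase was 13.6 kcal/mol too high.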